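Read off the drawing first. In the reactant `C=C(C)[CH:4]([C:6](N)=O)/[CH:7]=[CH:9]/C`, C4 is a saturated carbon that bears three groups: an isopropenyl group, the primary amide through its carbonyl carbon C6, and a propenyl chain that begins at C7. C7 is double bonded to C9, and C9 bears a methyl group. In the product `C=C(C)/[CH:4]=[CH:7]/[CH:9](C)[C:6](N)=O` the amide sits on C9 beside that methyl group, and the double bond lies between C4 and C7, next to the isopropenyl group.

Two single bonds change. C6-C4 breaks and C9-C6 forms. Between them, C7-C4 rises to a double bond and C9-C7 drops to a single bond. The reacting atoms C4, C7, C9 and C6 make a ring of four atoms at the saddle point, with the amide carbon bridging the two outer carbons of the three-carbon unit.

What would one make of this without a computer? The forecaster reasoned that a shift of this kind has no easy bridging geometry for the migrating carbon. It pictured an allyl fragment sitting near a carbamoyl fragment, and it expected both partial bonds to be long. The forecaster thought that the isopropenyl group would extend and stabilise the allyl fragment, and that the amide carbonyl could take up some spin or charge from the migrating carbon. The forecaster concluded that the barrier would be softened against a plain alkyl migration while remaining costly. The forecaster argued that the breaking bond should profit from the conjugation building at C4, whereas the new bond at C9 was thought to have less to gain, so it expected breaking to be further along than forming.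

Now the picture at the saddle point. The calculation gives C9-C6 at 2.17 Å and C6-C4 at 2.24 Å at the transition state. On the forming bond: the forecast of 2.35 Å for C9-C6 came out 0.18 Å too long. On the breaking bond: the forecast of 2.25 Å for C6-C4 came out 0.01 Å too long, which counts as a hit.

Distances alone do not tell how much bonding is left, and for that a definition is needed: by bond order is meant the Wiberg bond order in the IAO basis, by charge the IAO charge, at B3LYP-D3(BJ)/def2-SVP on the data set's geometries. The amide carbon keeps a bond order of 0.21 for C6-C4 at the transition state and has a bond order of 0.26 for C9-C6. The three-carbon unit shows a bond order of 1.19 for C7-C4 and a bond order of 1.27 for C9-C7. On how far each single bond has come: C6-C4 has made 79% of its change in bond order, and C9-C6 has made 28% of its change in bond order. On the two changing bonds: the blind forecast that C6-C4 would be further along than C9-C6 at the transition state holds: C6-C4 is further along than C9-C6 at the transition state. On where the saddle point stands between the two sides: on average the two forming and breaking bonds stand at 53% of their change in bond order at the transition state, and this is a central transition state.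

Where does the charge sit on the three atoms of the changing single bonds? The calculation gives a charge of 0.49 e on C6 at the transition state, with a charge of -0.25 e on C4 and a charge of -0.15 e on C9.

How high is the climb? A word on conventions: the level is B3LYP-D3/TZVP in the gas phase and the energies are given in electronic energy, unless something else is named; a barrier is counted from the reactant as the data set optimised it on its own. Bond orders and charges are ours, at B3LYP-D3(BJ)/def2-SVP on the geometries of the RGD1 data set; the energies are that set's own, at B3LYP-D3/TZVP; the set assigned the saddle point to this reaction with a trained classifier, and it reports no path followed from it at a DFT level. The calculation gives a barrier in electronic energy at B3LYP-D3/TZVP in the gas phase (above the reactant as the data set optimised it on its own) that comes to 69.7 kcal/mol. On the barrier: the blind forecast of 40.0 kcal/mol for the barrier in electronic energy at B3LYP-D3/TZVP in the gas phase (above the reactant as the data set optimised it on its own) came out 29.7 kcal/mol too low. For the two sides set against each other the calculation gives a -5.5 kcal/mol reaction energy in electronic energy at B3LYP-D3/TZVP in the gas phase (between the molecules of the two sides, each as the data set optimised it on its own). For the way back it gives a 75.3 kcal/mol reverse barrier in electronic energy at B3LYP-D3/TZVP in the gas phase (above the product as the data set optimised it on its own).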